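A: On seeing `c1c[c:9](C2OCCO2)[cH:4][cH:10][c:11]1[O:3][CH2:2][CH:8]=[CH2:5]>>C1=C[C:9](C2OCCO2)=[CH:4][C@H:10]([CH2:5][CH:8]=[CH2:2])[C:11]1=[O:3]`, the forecaster thought of the allyl group passing from O3 to the ring carbon C10.

B: What class does that step belong to?

A: As drawn, from left to right, this step is a Claisen-type [3,3]-sigmatropic rearrangement of an allyl vinyl or allyl aryl ether, sulfide or amine.

B: Read me the structures before any reasoning. What is joined to what?

A: The reactant is a benzene ring with O3 on C11 and the dioxolane ring on C9, para to each other. C10 stands next to C11 and bears a hydrogen. From O3 runs the chain C2, C8, C5, which ends in a terminal alkene.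

B: And the bonds?

A: C10-C5 forms and O3-C2 breaks. C11-O3 rises to a double bond, C2-C8 rises to a double bond, and C8-C5 drops to a single bond. In the six-membered carbon ring, C10-C11 and C10-C4 drop to single bonds, and C4-C9 rises to a double bond. The atoms O3, C2, C8, C5, C10 and C11 make up a ring of six.

B: What did the forecaster make of the dioxolane group on C9?

A: The forecaster judged it neutral and weakly donating. It expected the group to leave the barrier where a plain aryl allyl ether would put it.

B: Then what should set the height?

A: The forecaster reasoned that the ring would pay for losing its benzene character on the way to the dienone. The forecaster assumed that the boat arrangement of the six atoms would add a penalty over the chair. Those two costs should fix the barrier.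

B: And the look of the saddle point?

A: The forecaster reasoned that bond making should trail bond breaking because the ring carbon is a poor nucleophile and the oxygen a good leaving partner. It expected O3-C2 to be stretched and C10-C5 to stay long. It judged such a structure to be a central transition state.

B: Take the new bond at the saddle point.

A: The optimised saddle point, with a single imaginary frequency of 344i cm-1, has a C10-C5 distance of 2.28 Å at the transition state. The forecast of 2.25 Å for C10-C5 came out 0.03 Å too short, which counts as a hit. The finished bond appears as a C10-C5 distance of 1.57 Å at the product end of the path.

B: And the bond that breaks?

A: The reactant has an O3-C2 distance of 1.42 Å at the reactant end of the path, and the saddle point has an O3-C2 distance of 2.20 Å at the transition state. The forecast of 1.95 Å for O3-C2 came out 0.25 Å too short.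

B: Now the bond orders.

A: The charges are IAO charges and the bond orders are of Wiberg's kind, in the IAO basis, at B3LYP-D3(BJ)/def2-SVP.

B: How far have the two bonds come?

A: C10-C5 has made 36% of its change in bond order at the transition state, and O3-C2 has made 74% of its change in bond order. On average the two forming and breaking bonds stand at 55% of their change in bond order, with a synchronicity of 0.65 at the transition state. The blind forecast that the transition state would be central holds: the saddle point is central.

B: Which of the two runs in front?

A: O3-C2 is further along than C10-C5 at the transition state, and along the path O3-C2 changes before C10-C5. The path runs in one stage.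

B: What does the imaginary mode do with them?

A: C10-C5 makes up 56% of the stretching of the two forming and breaking bonds in the imaginary mode, and O3-C2 makes up 44% of the stretching of the two forming and breaking bonds in the imaginary mode.

B: And the other bonds around the six atoms?

A: The saddle point shows a bond order of 1.47 for C11-O3 at the transition state, a bond order of 1.54 for C2-C8 and a bond order of 1.43 for C8-C5. The carbon ring has a bond order of 1.17 for C10-C11, a bond order of 1.28 for C10-C4 and a bond order of 1.54 for C4-C9.

B: What happens to the charge on the two atoms of the breaking bond?

A: The oxygen O3 starts with a charge of -0.33 e on O3 at the reactant end of the path and reaches a charge of -0.46 e on O3 at the transition state. The carbon C2 starts with a charge of -0.04 e on C2 at the reactant end of the path and reaches a charge of -0.16 e on C2 at the transition state.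

B: Now the energies.

A: Here the level is ωB97M-V/def2-TZVP//B3LYP-D3(BJ)/def2-SVP in the gas phase, energies are told in free energy (harmonic, 1 M) and a barrier is measured from the minimum at the reactant end of the path, save where something else is named. This step's numbers are for its boat transition state, which lies above the chair. The step as a whole carries an 8.7 kcal/mol reaction energy in free energy (harmonic, 1 M) between the minima at the two ends of the path at ωB97M-V/def2-TZVP//B3LYP-D3(BJ)/def2-SVP in the gas phase.

B: And the climb to the saddle point?

A: The barrier in free energy (harmonic, 1 M) above the minimum at the reactant end of the path in the gas phase, always with the saddle point and the minima on both sides as optimised at B3LYP-D3(BJ)/def2-SVP, comes to 36.6 kcal/mol at B3LYP-D3(BJ)/def2-SVP, 45.9 kcal/mol at M06-2X/6-31G(d), 45.1 kcal/mol at M06-2X/def2-TZVP, 41.8 kcal/mol at ωB97X-D/6-311+G(d,p) and 43.5 kcal/mol at ωB97M-V/def2-TZVP. The blind forecast of 37.0 kcal/mol for the barrier in free energy (harmonic, 1 M) above the minimum at the reactant end of the path at ωB97M-V/def2-TZVP//B3LYP-D3(BJ)/def2-SVP in the gas phase came out 6.5 kcal/mol too low.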